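The forecaster in this case saw the drawn structures, the list of bonds that change, the level, the medium and the question asked. It saw no energy and no length from the calculation, and nothing of the transition state.

The step as drawn is `FC(F)(CO[C@]([O-:7])(CC1C(C)(C)Oc2cc(c(cc2C=1)OC)OC)[NH2+:10]CCC)F.[O:8]=[c:3]1[nH:4]cccc1>>C(C1=Cc2cc(OC)c(OC)cc2OC1(C)C)[C@](OCC(F)(F)F)([OH:7])[NH:10]CCC.[n:4]1[c:3](cccc1)[OH:8]`. In kind, the step is a proton relay by way of 2-pyridone which converts a zwitterionic tetrahedral adduct into the neutral form.

On the left stand the substrate and the pyridone. In the substrate one carbon bears O7, which carries a negative formal charge, and N10, which carries a positive formal charge. The same carbon also bears a trifluoroethoxy group and a methylene group tied to a ring system with two methoxy groups. N10 bears a propyl group and two hydrogens, one of them H10. In the pyridone, N4 bears H4, and its ring neighbour C3 bears O8. On the right, the former H4 sits on O7 and the former H10 sits on O8, the two formal charges are gone, and N4 has no hydrogen. Two bonds form, O7-H4 and H10-O8, and two break, N10-H10 and N4-H4. O8-C3 turns into a single bond.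

The forecaster reasoned that nothing in the gas phase would screen the separated charges of the substrate. It thought that the alkoxide oxygen would be very basic and that the ammonium would be a strong acid. The forecaster concluded that neutralising this charge separation should be strongly downhill. It reasoned that such a driving force should depress the barrier. Zero-point effects on the moving protons should remove much of what remained, and the free energy correction should change little. For the geometry, a short, strong contact between the partners should stretch H4 in the reactants. The forecaster pictured H4 at the transition state as almost shared between N4 and O7, and it expected H4 to sit slightly closer to N4.

Both geometries and energies are those of a neural network potential named OrbMol v2. Throughout, values are gas-phase free energy (1 atm, 298 K, low modes treated after Grimme), measured from the minimum on the reactant side; at the reactant end the molecules form one complex.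

The first question is the height of the step. The calculation gives a 1.7 kcal/mol barrier, and the blind guess of 2.0 kcal/mol for the barrier turned out 0.3 kcal/mol too high. Beside it stands a reaction energy that comes to -1.8 kcal/mol between the two end minima, where the products lie together as one complex. At this level, and between these minima, the step is less downhill than the forecaster expected. The barrier starts from one conformer and arrangement of the partners, and a lower one may exist.

Next come the geometries, beginning with the two nitrogen-bound hydrogens. The reactants have an N10-H10 separation of 1.05 Å at the path's start and N4-H4 measuring 1.05 Å at the path's start. The saddle point has N4-H4 of length 1.35 Å at the transition state, and the guess of 1.22 Å for N4-H4 came out 0.13 Å too short. N10-H10 in the transition structure, 1.11 Å, is shorter than N4-H4, 1.35 Å. At the oxygen of the pyridone, the transition state shows an H10-O8 distance of 1.48 Å in the transition structure.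

GFN2-xTB gave the bond orders, of Wiberg's kind. The transition state has N10-H10 with a bond order of 0.68 at the saddle, H10-O8 with a bond order of 0.20 and N4-H4 with a bond order of 0.36. In the pyridone ring, the same structure has O8-C3 with a bond order of 1.38.

In the products, with the former H10 on O8 and the former H4 on O7, the optimised structure has H10-O8 of length 1.00 Å at the path's end and O7-H4 measuring 0.99 Å at the path's end.

The saddle point itself carries O7-H4 with a bond order of 0.51 at the saddle point. The same structure has O7-H4 at 1.14 Å at the transition state. The guess of 1.29 Å for O7-H4 ended up 0.15 Å too long. The potential was fitted to ωB97M-V with def2-TZVPD. One shift fitted to DFT on related steps lowered the energy of the saddle point by three tenths of a kcal/mol.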